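The bonds to be made and broken stand in `C=[C:2](C)[CH:7]=O.N/[CH:6]=[CH:8]\O>>C=[C:2](C)[CH:8](O)[CH:6](N)[CH:7]=O`: C2-C8 and C7-C6 form, C2-C7 breaks, and C8-C6 drops to a single bond. A class means here the same pattern of bonds that form, break or change their order, between the same elements; its members are steps of two public data sets, computed anew. One molecule, `C=[C:2](C)[CH:7]=O`, is methacrolein. Its C2 is an alkene carbon that carries a methylene end through a double bond, a methyl group and the formyl carbon C7. C7 bears one hydrogen and a doubly bonded oxygen, and its link to C2 is a single bond between two unsaturated carbons. The other molecule, `N/[CH:6]=[CH:8]\O`, is a two-carbon alkene with a heteroatom group on each end: C6 bears the amino group and one hydrogen, C8 the hydroxyl group and one hydrogen. All four reacting atoms are carbon. No hydrogen changes place in this step, and the amino and hydroxyl groups stay on the carbons that carry them as drawn. The carbon-carbon double bond of the methylene end and the carbon-oxygen double bond of the formyl group stand on both sides of the arrow. At the saddle point the reacting atoms C2, C7, C6 and C8 form a ring of four atoms. The product, `C=[C:2](C)[CH:8](O)[CH:6](N)[CH:7]=O`, is an open chain with two new carbon-carbon bonds, in which C8 and C6 stand between C2 and C7: C8 now bears the hydroxyl group, one hydrogen and the alkene carbon C2, and C6 bears the amino group, one hydrogen and the formyl carbon C7. On geometries from B3LYP-D3(BJ)/def2-SVP throughout: electronic energies in the gas phase, with barriers from the separated molecules. At M06-2X/def2-TZVP this step's barrier is 51.3 kcal/mol, at ωB97M-V/def2-TZVP 50.2 kcal/mol: a move by -1.1 kcal/mol. Of its class 189 steps are computed alike: for them that move has a median of +0.1 kcal/mol, and eight of ten lie between -1.0 kcal/mol and +1.5 kcal/mol: this step lies under the lower end of that span. Between M06-2X/def2-TZVP and ωB97M-V/def2-TZVP the class's median move is small, +0.1 kcal/mol: on a next step of this class computed alike it is the allowance that counts: 1.4 kcal/mol around the barrier at M06-2X/def2-TZVP with the median added, as in eight of ten or more of these steps. This step's own sum, 51.4 kcal/mol, misses its barrier at ωB97M-V/def2-TZVP by 1.2 kcal/mol: within the allowance; that allowance is the span's longer side: a step can lie beyond the nearer end of the span and within the allowance; with nothing added the two barriers lie 1.1 kcal/mol apart; this step is one of the 189 steps counted.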